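What can be read off the drawing before any number is consulted? The reactant `[H]/N=[C:5](\C)[C:9](=O)[CH:1]=[CH2:8]` is an open chain. C9 is a carbonyl carbon, and it stands between two unsaturated neighbours. On one side is C5, the carbon of an imine group that also bears a methyl group. On the other side is C1, the inner carbon of a vinyl group whose methylene end is C8. The product `[H]/N=[C:5](\C)[CH:1]1[C:9](=O)[CH2:8]1` holds a three-membered ring of C1, C9 and C8, with the carbonyl oxygen kept on C9 and the imine carbon C5 now attached to C1.

Which bonds must change between the two drawings? C9-C5 breaks. C5-C1 forms, and C9-C8 forms, which gives the small ring. C1-C8 drops to a single bond. The four reacting atoms make up a ring of four at the saddle point.

What would one say without a calculation? The forecaster pictured the imine carbon bridged between its old and its new neighbour at the saddle point. It reasoned that the ring closure demands the most severe bending of angles and the longest reach, so the closing bond was expected to be less developed than the bond to the migrating carbon. The forecaster argued that the reactant shares its pi electrons over three groups, and that the product should give up part of this sharing and force the carbonyl carbon into acute angles. It reasoned that so much electronic reorganisation should cost more than an ordinary pericyclic step.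

How long are the three bonds at the saddle point? The calculation gives lengths of 2.43 Å for C9-C8 and 2.06 Å for C5-C1 and 2.31 Å for C9-C5 at the transition state. On the migrating carbon's new bond: the forecast of 2.02 Å for C5-C1 came out 0.04 Å too short, which counts as a hit. On the ring-closing contact: the forecast of 2.15 Å for C9-C8 came out 0.28 Å too short.

A distance alone says nothing about how much bonding there is, and a measure has to be agreed on: the charges are IAO charges and the bond orders are of Wiberg's kind, in the IAO basis, at B3LYP-D3(BJ)/def2-SVP on the data set's geometries. By that measure the calculation finds C5-C1 with a bond order of 0.32 at the transition state and C9-C8 with a bond order of 0.15. What of the old bond? It appears as C9-C5 with a bond order of 0.21. The former double bond of the vinyl group appears as C1-C8 with a bond order of 1.38.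

How far has each bond come as a share of its own change? For the breaking bond, C9-C5 has made 79% of its change in bond order. For the two new bonds, C5-C1 has made 31% of its change in bond order, and C9-C8 has made 12% of its change in bond order. On the two forming bonds: the blind forecast that C5-C1 would be further along than C9-C8 at the transition state holds: at the transition state, C9-C8 is less advanced than C5-C1. Set against the breaking bond, C9-C5 is further along than C5-C1 at the transition state. Averaged, the three forming and breaking bonds have made 41% of their change in bond order on average at the transition state, and the transition state is central.

Where does the charge sit in this arrangement? The calculation puts 0.46 e on C9 at the transition state and -0.53 e on C8.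

Only now the energies, and a sceptic asks what convention they use: the level is B3LYP-D3/TZVP in the gas phase and the energies are given in electronic energy, unless something else is named; a barrier is counted from the reactant as the data set optimised it on its own. Bond orders and charges are ours, at B3LYP-D3(BJ)/def2-SVP on the geometries of the RGD1 data set; the energies are that set's own, at B3LYP-D3/TZVP; the set assigned the saddle point to this reaction with a trained classifier, and it reports no path followed from it at a DFT level. How high is the climb? The calculation gives an 84.2 kcal/mol barrier in electronic energy at B3LYP-D3/TZVP in the gas phase (above the reactant as the data set optimised it on its own). On the barrier: the blind forecast of 60.0 kcal/mol for the barrier in electronic energy at B3LYP-D3/TZVP in the gas phase (above the reactant as the data set optimised it on its own) came out 24.2 kcal/mol too low. How do the two sides compare? The calculation gives a reaction energy of 22.0 kcal/mol in electronic energy at B3LYP-D3/TZVP in the gas phase (between the molecules of the two sides, each as the data set optimised it on its own). For the way back from the cyclopropanone it gives a reverse barrier of 62.2 kcal/mol in electronic energy at B3LYP-D3/TZVP in the gas phase (above the product as the data set optimised it on its own).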